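In `Fc1cccc([N:2]=[N+:1]=[N-:7])c1` the azide chain is bonded through N2 to a phenyl ring that carries a fluorine atom in the meta position; N1 is the central nitrogen with the formal positive charge, and N7 is the terminal nitrogen with the formal negative charge. In `NC(=O)[CH:3]=[CH2:9]` the primary amide group sits on C3, while C9 is an unsubstituted methylene end. The product `NC(=O)[C@@H:3]1[N:7]=[N:1][N:2](c2cccc(F)c2)[CH2:9]1` joins the two molecules. N2-C9 forms, and N7-C3 forms. The aryl-bearing nitrogen thus ends up next to the methylene carbon, and the amide-bearing carbon next to N7. C9-C3 drops to a single bond, and N2-N1 drops to a single bond as well. The ring drawn in the product has five members and holds three nitrogen atoms. At the saddle point the reacting atoms form a ring of five atoms, and the amide carbonyl group is s-cis to the reacting C9-C3 double bond. The saddle point and the minima on both sides were optimised at B3LYP-D3(BJ)/def2-SVP, and every other level named below is a single point on those structures. How high is the barrier of this step, and how much energy is set free? As to the convention, what follows is electronic energy at B3LYP-D3(BJ)/def2-SVP in the gas phase wherever nothing else is named, with each barrier counted from the separated molecules. For the climb to the saddle point the calculation finds a barrier in electronic energy above the separated molecules at B3LYP-D3(BJ)/def2-SVP in the gas phase that comes to 10.1 kcal/mol. The closed ring lies at a reaction energy in electronic energy between the separate, relaxed molecules of the two sides at B3LYP-D3(BJ)/def2-SVP in the gas phase that comes to -31.7 kcal/mol. What do the other levels make of the same step? With the basis set kept, the computed value is a barrier in electronic energy above the separated molecules at PBE0-D3(BJ)/def2-SVP//B3LYP-D3(BJ)/def2-SVP in the gas phase that comes to 9.8 kcal/mol. Against the geometry's own level, going from B3LYP-D3(BJ)/def2-SVP to PBE0-D3(BJ)/def2-SVP//B3LYP-D3(BJ)/def2-SVP, in electronic energy in the gas phase, moves the barrier, counted from the separated molecules, by 0.3 kcal/mol, which counts as about the same. Next in the list stands a barrier in electronic energy above the separated molecules at PBE0-D3(BJ)/def2-TZVP//B3LYP-D3(BJ)/def2-SVP in the gas phase that comes to 12.9 kcal/mol. Here going from B3LYP-D3(BJ)/def2-SVP to PBE0-D3(BJ)/def2-TZVP//B3LYP-D3(BJ)/def2-SVP, in electronic energy in the gas phase, raises the barrier, counted from the separated molecules, by 2.8 kcal/mol. A further single point yields a barrier in electronic energy above the separated molecules at ωB97X-D/6-311+G(d,p)//B3LYP-D3(BJ)/def2-SVP in the gas phase that comes to 15.5 kcal/mol, and going from B3LYP-D3(BJ)/def2-SVP to ωB97X-D/6-311+G(d,p)//B3LYP-D3(BJ)/def2-SVP, in electronic energy in the gas phase, raises the barrier, counted from the separated molecules, by 5.4 kcal/mol. The remaining level returns a barrier in electronic energy above the separated molecules at M06-2X/def2-TZVP//B3LYP-D3(BJ)/def2-SVP in the gas phase that comes to 18.5 kcal/mol. In this case going from B3LYP-D3(BJ)/def2-SVP to M06-2X/def2-TZVP//B3LYP-D3(BJ)/def2-SVP, in electronic energy in the gas phase, raises the barrier, counted from the separated molecules, by 8.4 kcal/mol.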